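Notes to self on a cyclobutanol opening, forecast against calculation. What the forecaster could see: the two drawn structures, the bonds that change, the level and the medium. What it could not see: any length, bond order, charge or energy of the calculation.

The reactant is `C[CH:2]1CC(N)[C:8]1(N)[OH:1]`, a four-membered carbon ring. C8 carries an amino group and the hydroxyl group O1-H1. C2 is its ring neighbour and carries a methyl group. The product is `C[CH2:2]CC(N)[C:8](N)=[O:1]`, an open chain in which C8 sits in an amide group. Set side by side, the two pictures show that the ring bond C2-C8 breaks, O1-H1 breaks, and C2-H1 forms. C8-O1 is drawn single in the reactant and rises to a double bond in the product. The reacting atoms O1, H1, C2 and C8 make a ring of four atoms at the saddle point.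

Now the forecast. The forecaster reasoned that a hydrogen transfer inside so small a ring would have poor overlap, so it expected a high barrier despite a favourable overall change. The forecaster argued that opening the four-membered ring and making an amide carbonyl should give a strong driving force. It thought the methyl group on C2 would help slightly with whatever character builds up on C2. From the driving force alone the forecaster expected a saddle point reached before the bonds have changed much. Against that, the forecaster held that the four-centre geometry would demand stretching of both breaking bonds before H1 could bridge. Weighing the two, it guessed a central transition state, with C2-C8 expected to be clearly elongated and O1-H1 expected to be noticeably stretched.

Then the geometry of the saddle point. The calculation gives lengths of 1.74 Å for C2-H1 and 1.08 Å for O1-H1 and 2.39 Å for C2-C8 at the transition state. For what follows, the bond orders are of Wiberg's kind, in the IAO basis and the charges are IAO charges, at B3LYP-D3(BJ)/def2-SVP on the data set's geometries. On the ring bond and the hydroxyl bond, the bond order of O1-H1 at the transition state, 0.56, is larger than that of C2-C8, 0.23. The calculation also gives C2-H1 with a bond order of 0.23 at the transition state and C8-O1 with a bond order of 1.18. On how far each bond has come: C2-C8 stands at 75% of its change in bond order, and O1-H1 stands at 36% of its change in bond order. For the new bond, C2-H1 stands at 24% of its change in bond order. Comparing the ring bond with each bond to hydrogen: C2-C8 is further along than C2-H1 at the transition state, and at the transition state, O1-H1 is less advanced than C2-C8. Averaged, the three forming and breaking bonds have made 45% of their change in bond order on average at the transition state, and the calculation gives a synchronicity of 0.67 at the transition state. The charges at the two carbons come out as C2 with a charge of -0.44 e at the transition state and C8 with a charge of 0.41 e. For the other two ring atoms the calculation gives O1 with a charge of -0.52 e and H1 with a charge of 0.32 e.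

Now the energies, with the convention noted once: energies are given in electronic energy at B3LYP-D3/TZVP in the gas phase, unless something else is named, and a barrier is counted from the reactant as the data set optimised it on its own. The energies are the RGD1 data set's own, at B3LYP-D3/TZVP; the set assigned the saddle point to this reaction with a trained classifier and reports no path followed from it at a DFT level; bond orders and charges are ours, at B3LYP-D3(BJ)/def2-SVP on the data set's geometries. For the forward direction the calculation gives a barrier of 58.8 kcal/mol in electronic energy at B3LYP-D3/TZVP in the gas phase (above the reactant as the data set optimised it on its own). Between the two sides it gives a reaction energy of -30.6 kcal/mol in electronic energy at B3LYP-D3/TZVP in the gas phase (between the molecules of the two sides, each as the data set optimised it on its own). For the way back it gives an 89.4 kcal/mol reverse barrier in electronic energy at B3LYP-D3/TZVP in the gas phase (above the product as the data set optimised it on its own).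

Verdicts, item by item. On the position of the saddle point: the blind forecast that the transition state would be central holds: this is a central transition state. On the ring bond: the blind forecast of 2.15 Å for C2-C8 at the transition state came out 0.24 Å too short. On the hydroxyl bond: the forecast of 1.25 Å for O1-H1 came out 0.17 Å too long. On the height: the blind forecast of 48.0 kcal/mol for the barrier in electronic energy at B3LYP-D3/TZVP in the gas phase (above the reactant as the data set optimised it on its own) came out 10.8 kcal/mol too low.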